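What is actually on the reacting atoms? The step as drawn is `COC[Se:6]C.C1CC1[C:1](=[O:3])[O:7][OH:9]>>COC[Se@@:6](C)=[O:9].C1CC1[C:1]([OH:3])=[O:7]`. Se6 carries a methyl group and a methoxymethyl group. On the other molecule, O7 and O9 are bonded to each other, O9 carries H9, and O7 is bonded to C1. C1 also holds O3 by a double bond, and it carries a three-membered carbon ring. Reading across the arrow, Se6-O9 forms, H9-O3 forms, O9-H9 breaks and O9-O7 breaks. C1-O3 drops to a single bond and O7-C1 rises to a double bond. As drawn, from left to right, this step is an oxidation of a selenide to the selenoxide by a peracid.

A barrier belongs to a level, so a sceptic asks first where the structures come from. The saddle point and the minima on both sides were optimised at B3LYP-D3(BJ)/def2-SVP in the gas phase; every other level here is a single point on those geometries. How high is the barrier at the level that located the saddle point? What do the other levels give? How far apart do those numbers stand? Unless something else is named, barriers are counted from the separated molecules and given in electronic energy, in the gas phase, at B3LYP-D3(BJ)/def2-SVP.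

The calculation finds a 2.4 kcal/mol barrier at B3LYP-D3(BJ)/def2-SVP in the gas phase, in electronic energy, above the separated molecules. One figure at one level settles nothing for a doubter, who has to ask what the next level says. The level with the same basis set comes first, and the one that changes both functional and basis set comes next. The first single point brings a 5.8 kcal/mol barrier at B3LYP/def2-SVP//B3LYP-D3(BJ)/def2-SVP in the gas phase, in electronic energy, above the separated molecules. The second brings a 7.2 kcal/mol barrier at PBE0-D3(BJ)/def2-TZVP//B3LYP-D3(BJ)/def2-SVP in the gas phase, in electronic energy, above the separated molecules.

What about the two ends of the step, apart from the saddle point between them? The optimised minima have a reaction energy of -22.8 kcal/mol at B3LYP-D3(BJ)/def2-SVP in the gas phase, in electronic energy, between the separate, relaxed molecules of the two sides. The first single point brings a reaction energy of -21.7 kcal/mol at B3LYP/def2-SVP//B3LYP-D3(BJ)/def2-SVP in the gas phase, in electronic energy, between the separate, relaxed molecules of the two sides. The second brings a reaction energy of -29.0 kcal/mol at PBE0-D3(BJ)/def2-TZVP//B3LYP-D3(BJ)/def2-SVP in the gas phase, in electronic energy, between the separate, relaxed molecules of the two sides.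

How far, then, does each barrier stand from the one at the level of the geometry? Take the levels in the same order. From B3LYP-D3(BJ)/def2-SVP to B3LYP/def2-SVP//B3LYP-D3(BJ)/def2-SVP the barrier, counted from the separated molecules, rises by 3.4 kcal/mol; both barriers are in electronic energy in the gas phase. From B3LYP-D3(BJ)/def2-SVP to PBE0-D3(BJ)/def2-TZVP//B3LYP-D3(BJ)/def2-SVP the barrier, counted from the separated molecules, rises by 4.8 kcal/mol; both barriers are in electronic energy in the gas phase.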